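`C[CH2:5][OH:3].Fc1ccccc1[C:2](C1CC1)=[O:7]>>C[CH:5]=[O:3].Fc1ccccc1[C@@H:2](C1CC1)[OH:7]`

`C[CH2:5][OH:3].Clc1ccccc1[C:2](C1CC1)=[O:7]>>C[CH:5]=[O:3].Clc1ccccc1[C@@H:2](C1CC1)[OH:7]`

As drawn, from left to right, either reaction is an uncatalysed transfer of two hydrogens from an alcohol to a carbonyl group.

Both the 2-fluorophenyl member and the 2-chlorophenyl member start from ethanol and from a ketone that bears a cyclopropyl group on its carbonyl carbon. In ethanol, C5 is the carbon that bears the methyl group, H5 and the hydroxyl oxygen O3, and O3 carries H3. In the ketone, C2 is the carbonyl carbon and O7 the carbonyl oxygen, and C2 is also bonded to a substituted phenyl ring. The cyclopropyl ring has three carbons and the phenyl ring has six. Two bonds form, H5-C2 and H3-O7, and two break, H5-C5 and O3-H3. In the drawing, C5-O3 rises to a double bond and C2-O7 drops to a single bond. The one change between the members is the halogen on the phenyl ring: fluorine in the 2-fluorophenyl member, chlorine in the 2-chlorophenyl member. The halogen stands on the ring carbon adjacent to the one bonded to C2, which places it three bonds from C2, on no reacting atom and on no neighbour of one. The products are acetaldehyde, whose carbonyl group is C5 and O3, and a secondary alcohol in which C2 holds the former H5, the hydroxyl group made of O7 and the former H3, the cyclopropyl group and the halogen-bearing phenyl ring.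

Each structure is the one optimised in the gas phase, with the solvent model added by a single-point calculation; both members' barriers are counted from the separated molecules; gaps of 1.0 kcal/mol or less are left uncalled; the barriers are given in electronic energy, all of them at B3LYP-D3(BJ)/def2-SVP.

In the gas phase the barrier is 19.8 kcal/mol for the 2-fluorophenyl member and 17.8 kcal/mol for the 2-chlorophenyl member; the gap is 2.0 kcal/mol, and the lower barrier is the 2-chlorophenyl member's.

In a conductor-like polarizable continuum model of acetonitrile, the 2-fluorophenyl member has a barrier of 22.6 kcal/mol and the 2-chlorophenyl member one of 21.1 kcal/mol, a gap of 1.5 kcal/mol with the 2-chlorophenyl member as the lower.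

Set against the gas phase, the conductor-like model of acetonitrile moves the 2-fluorophenyl member's barrier by +2.8 kcal/mol and the 2-chlorophenyl member's by +3.3 kcal/mol; the 2-chlorophenyl member's barrier less the 2-fluorophenyl member's makes a gap of -2.0 kcal/mol before the change and of -1.5 kcal/mol after, a move of 0.5 kcal/mol.

Among 271 counted pairs that 267 reactions of the class form, the same change of medium moves a barrier by 2.4 kcal/mol in the median and a pair's gap by 0.4 kcal/mol, sizes without sign; eight of ten gaps move by 0.9 kcal/mol or less; the order that is called in the gas phase, in 163 pairs, stands in the conductor-like model of acetonitrile in 133, is turned round in none and is too close to call in 30; this pair is among those counted.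

Where a further pair of the class comes in, take the gap in the gas phase as the estimate of the gap in the conductor-like model of acetonitrile, usually to within 0.9 kcal/mol; a single barrier is another matter: its median move, 2.4 kcal/mol, is at least twice the gap's, 0.4 kcal/mol; what is counted is what the change of medium does to a pair's gap, not the error of the continuum model.

This pair's gap moves by 0.5 kcal/mol, within the allowance of 0.9 kcal/mol; and the order stands: the lower barrier is the 2-chlorophenyl member's in the gas phase and in the conductor-like model of acetonitrile.

How often such an estimate holds was counted on some computed cases of the class; for further cases it may hold less often.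

With the geometries unchanged, a better level, ωB97M-V/def2-TZVP, gives gas-phase barriers of 28.1 kcal/mol for the 2-fluorophenyl member and 27.3 kcal/mol for the 2-chlorophenyl member. By those values the two barriers are too close to rank. In acetonitrile, by the same solvent shifts as above, they become 30.9 kcal/mol for the 2-fluorophenyl member and 30.6 kcal/mol for the 2-chlorophenyl member, so there the two barriers are too close to rank.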